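Two bonds have to be made in `[CH2:4]=[S+:1][O-:8].CC/[CH:5]=[CH:6]/C=O>>CC[C@@H:5]1[O:8][S:1][CH2:4][C@H:6]1C=O`: C4-C6 and O8-C5. As drawn, no bond has to be broken outright. C4-S1 drops to a single bond, and C6-C5 drops to a single bond, while S1-O8 is drawn single on both sides. In the sulfine `[CH2:4]=[S+:1][O-:8]`, S1 carries a formal positive charge and O8 a formal negative charge; both atoms are neutral in the drawn product. The formyl group stays on C6 and the ethyl group on C5, and the new ring holds O8, S1, C4, C6 and C5. As drawn, from left to right, this step is a 1,3-dipolar cycloaddition of a sulfine (a thiocarbonyl oxide) to an alkene. The saddle point discussed here has the endo shape, with the formyl group s-trans to the reacting C6-C5 double bond.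

A single phrase, "the barrier", covers several numbers for this one saddle point. How high is it? From which starting point is it counted, and what happens to the number when the energy method or the surrounding medium is changed while the structures stay as they are?

To fix the terms of the count, the level is ωB97M-V/def2-TZVP//B3LYP-D3(BJ)/def2-SVP in the gas phase and the energies are given in electronic energy, unless something else is named; a barrier is counted from the separated molecules. The step has to cross a barrier in electronic energy above the separated molecules at ωB97M-V/def2-TZVP//B3LYP-D3(BJ)/def2-SVP in the gas phase that comes to 18.7 kcal/mol.

The separated molecules supply one zero. The two partners can also be taken from the complex they form at the reactant end of the path, and that minimum supplies a second zero. From there the step has a barrier in electronic energy above the complex of the two partners at ωB97M-V/def2-TZVP//B3LYP-D3(BJ)/def2-SVP in the gas phase that comes to 23.1 kcal/mol. How far apart do the two zeros lie where the geometries themselves were optimised? Counted from the complex of the two partners the barrier in electronic energy at B3LYP-D3(BJ)/def2-SVP in the gas phase is 6.9 kcal/mol higher than counted from the separated molecules. One caution: in a basis of this size each partner borrows the other's basis functions once the two are close, which lowers the complex and the transition state by a few kcal/mol against the separated molecules (basis-set superposition).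

Now the zero returns to the separated molecules, and the energy method changes on unchanged structures. The barrier in electronic energy above the separated molecules in the gas phase, always with the saddle point and the minima on both sides as optimised at B3LYP-D3(BJ)/def2-SVP, comes to 8.0 kcal/mol at B3LYP-D3(BJ)/def2-SVP, 8.1 kcal/mol at B3LYP-D3(BJ)/6-31G(d), 15.9 kcal/mol at B3LYP-D3(BJ)/def2-TZVP, 18.4 kcal/mol at M06-2X/def2-TZVP and 18.7 kcal/mol at ωB97M-V/def2-TZVP. Each of these can be set against the method that produced the geometries. Within the one functional, going from B3LYP-D3(BJ)/def2-SVP to B3LYP-D3(BJ)/6-31G(d)//B3LYP-D3(BJ)/def2-SVP, in electronic energy in the gas phase, moves the barrier, counted from the separated molecules, by 0.1 kcal/mol, which counts as about the same, and going from B3LYP-D3(BJ)/def2-SVP to B3LYP-D3(BJ)/def2-TZVP//B3LYP-D3(BJ)/def2-SVP, in electronic energy in the gas phase, raises the barrier, counted from the separated molecules, by 7.9 kcal/mol. With the functional changed as well, going from B3LYP-D3(BJ)/def2-SVP to M06-2X/def2-TZVP//B3LYP-D3(BJ)/def2-SVP, in electronic energy in the gas phase, raises the barrier, counted from the separated molecules, by 10.4 kcal/mol.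

The last setting is the surrounding continuum. Going from the gas phase to a conductor-like polarizable continuum model of acetonitrile at B3LYP-D3(BJ)/def2-SVP, in electronic energy, raises the barrier, counted from the separated molecules, by 2.5 kcal/mol, and going from the gas phase to the SMD (solvation model based on density) continuum model of acetonitrile at B3LYP-D3(BJ)/def2-SVP, in electronic energy, raises the barrier, counted from the separated molecules, by 1.4 kcal/mol. Toluene comes next, under the same two models. Going from the gas phase to a conductor-like polarizable continuum model of toluene at B3LYP-D3(BJ)/def2-SVP, in electronic energy, raises the barrier, counted from the separated molecules, by 1.2 kcal/mol, and going from the gas phase to the SMD (solvation model based on density) continuum model of toluene at B3LYP-D3(BJ)/def2-SVP, in electronic energy, moves the barrier, counted from the separated molecules, by 0.7 kcal/mol, which counts as about the same.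

Where does the step lead? Beyond the saddle point lies the closed ring `CC[C@@H]1OSC[C@H]1C=O`. The calculation finds a reaction energy of -28.9 kcal/mol in electronic energy between the minima at the two ends of the path at ωB97M-V/def2-TZVP//B3LYP-D3(BJ)/def2-SVP in the gas phase. The step shows a reaction energy of -34.0 kcal/mol in electronic energy between the minima at the two ends of the path at B3LYP-D3(BJ)/def2-SVP in the gas phase.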